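`C[C:2]1=[CH:3]C[CH:4]=[CH:6]1.O=C[CH:7]=[CH2:9]`

Two new bonds have to be made: C3-C9 forms and C4-C7 forms. The partners are the diene `C[C:2]1=[CH:3]C[CH:4]=[CH:6]1` and the alkene `O=C[CH:7]=[CH2:9]`, and what comes out is `C[C:2]1=[CH:6][C@H:4]2C[C@@H:3]1[CH2:9][C@@H:7]2C=O`. No bond of either partner is cut outright.

What happens to the bonds that lie between the new ones? In the drawn structures C3-C2 drops to a single bond and C6-C4 drops to a single bond. C2-C6, between them, rises to a double bond. On the alkene, C9-C7 drops to a single bond. The methyl group stays on C2 and the aldehyde group stays on C7.

What shape does the saddle point have? There the reacting atoms C2, C3, C9, C7, C4 and C6 form a ring of six atoms; the arrangement is exo, and the alkene partner is s-cis. The saddle point and the minima on both sides were optimised at B3LYP-D3(BJ)/def2-SVP in the gas phase. Every other level named below is a single point on those structures.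

How high is the barrier at the geometry's own level? A word on convention comes in here: energies are given in electronic energy at B3LYP-D3(BJ)/def2-SVP in the gas phase, unless something else is named, and a barrier is counted from the separated molecules. For the climb to the saddle point the calculation finds a barrier of 5.5 kcal/mol in electronic energy above the separated molecules at B3LYP-D3(BJ)/def2-SVP in the gas phase. On the far side stands a reaction energy of -28.0 kcal/mol in electronic energy between the separate, relaxed molecules of the two sides at B3LYP-D3(BJ)/def2-SVP in the gas phase.

What does the same step cost at the two levels that carry the same functional name but lack the added term? One of them keeps the basis set, and it yields a barrier of 14.4 kcal/mol in electronic energy above the separated molecules at B3LYP/def2-SVP//B3LYP-D3(BJ)/def2-SVP in the gas phase. As for the shift, set against B3LYP-D3(BJ)/def2-SVP, B3LYP/def2-SVP//B3LYP-D3(BJ)/def2-SVP raises the barrier, counted from the separated molecules, by 8.9 kcal/mol, both in electronic energy in the gas phase. With the other basis set the result is a barrier of 14.0 kcal/mol in electronic energy above the separated molecules at B3LYP/6-31G(d)//B3LYP-D3(BJ)/def2-SVP in the gas phase. Here, set against B3LYP-D3(BJ)/def2-SVP, B3LYP/6-31G(d)//B3LYP-D3(BJ)/def2-SVP raises the barrier, counted from the separated molecules, by 8.5 kcal/mol, both in electronic energy in the gas phase.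

What of the two levels that share the next functional name? Set against B3LYP-D3(BJ)/def2-SVP, ωB97X-D/6-311+G(d,p)//B3LYP-D3(BJ)/def2-SVP raises the barrier, counted from the separated molecules, by 6.2 kcal/mol, both in electronic energy in the gas phase. Set against B3LYP-D3(BJ)/def2-SVP, ωB97X-D/def2-TZVP//B3LYP-D3(BJ)/def2-SVP raises the barrier, counted from the separated molecules, by 7.7 kcal/mol, both in electronic energy in the gas phase.

One level remains. What does it give for barrier and reaction energy? Its single points put the product side at a reaction energy of -30.0 kcal/mol in electronic energy between the separate, relaxed molecules of the two sides at ωB97M-V/def2-TZVP//B3LYP-D3(BJ)/def2-SVP in the gas phase. For the saddle point they come to a barrier of 12.4 kcal/mol in electronic energy above the separated molecules at ωB97M-V/def2-TZVP//B3LYP-D3(BJ)/def2-SVP in the gas phase.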